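Looking at `C[C@H:1]([CH3:5])[Se@:8](c1ccc(Cl)cc1)=[O:4]>>C[CH:1]=[CH2:5].Clc1ccc([Se:8][OH:4])cc1`, which bonds have to be made and broken, and how far does the barrier of this step depend on how it is computed?

The step drawn here, read from left to right, is a selenoxide syn elimination.

Two bonds have to break and one has to form: H5-C5 and C1-Se8 break, and H5-O4 forms. Take the reactant atom by atom to see where these bonds sit. Se8 is the centre of the molecule and carries three groups as drawn: O4 through a double bond, C1 through a single bond, and a benzene ring through a single bond. That ring has a chlorine atom para to Se8, and none of its bonds is among those that change. Se8 is also drawn with a defined configuration. C1 is the central carbon of an isopropyl group: it bears one hydrogen, an unlabelled methyl group, and C5. C5 is the other methyl carbon of that group, and H5 is one of its three hydrogens. The reacting atoms form a chain from H5 through C5, C1 and Se8 to O4, and the two ends of that chain, H5 and O4, are the pair that become bonded.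

On the right stand two molecules. In propene, C5-C1 rises to a double bond, and C1 keeps its methyl group and its hydrogen. In the selenenic acid, O4 bears the former H5, and Se8 bears the ring and O4, each through a single bond.

Gas phase, electronic energies, barriers from the reactant at its lowest located minimum; the geometries come from B3LYP-D3(BJ)/def2-SVP. +2.8 kcal/mol: by so much this step's barrier moves from B3LYP-D3(BJ)/def2-SVP, 17.5 kcal/mol, to B3LYP-D3(BJ)/def2-TZVP, 20.3 kcal/mol. Of its class 62 steps are computed alike: for them that move has a median of +2.6 kcal/mol, and eight of ten lie between +1.8 kcal/mol and +3.2 kcal/mol: this step lies inside that span. In eight of ten or more of these steps the class's median, added to the barrier at B3LYP-D3(BJ)/def2-SVP, gave the barrier at B3LYP-D3(BJ)/def2-TZVP to within 0.8 kcal/mol: on a next step of the class computed alike allow for that much. This step's own sum, 20.1 kcal/mol, misses its barrier at B3LYP-D3(BJ)/def2-TZVP by 0.2 kcal/mol: within the allowance; without the median added the miss is 2.8 kcal/mol; this step is one of the 62 steps counted.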